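`CO/[CH:7]=[CH:8]\[O:1][CH2:9]/[CH:2]=[CH:3]/C`

Two bonds carry the step: C7-C3 forms and O1-C9 breaks. The starting ether is `CO/[CH:7]=[CH:8]\[O:1][CH2:9]/[CH:2]=[CH:3]/C`, in which O1 links the vinyl carbon C8 to the methylene carbon C9, and the chain from C7 through C8, O1, C9 and C2 ends at C3.

What happens to the four bonds in between? As drawn, C8-O1 rises to a double bond and becomes the aldehyde carbonyl, while C7-C8 drops to a single bond. On the other side C9-C2 rises to a double bond, giving a terminal vinyl group, and C2-C3 drops to a single bond. The result is `CO[C@@H:7]([C@@H:3](C)[CH:2]=[CH2:9])[CH:8]=[O:1]`, with the methoxy group on C7 and the methyl group on C3, both now stereocentres.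

What shape does the saddle point take? In the optimised structure the reacting atoms form a ring of six atoms, and it is a chair. The geometry of this saddle point, like those of the minima on both sides, was found at B3LYP-D3(BJ)/def2-SVP in the gas phase; every other level is a single point on these structures.

How high is the climb, and what does the step give back? A word on the convention comes ahead of any energy: what follows is electronic energy at B3LYP-D3(BJ)/def2-SVP in the gas phase wherever nothing else is named, with each barrier counted from the reactant at its lowest located minimum. At the saddle point the calculation finds a 22.3 kcal/mol barrier in electronic energy above the reactant at its lowest located minimum at B3LYP-D3(BJ)/def2-SVP in the gas phase. For the whole step there is a reaction energy in electronic energy between the separate, relaxed molecules of the two sides at B3LYP-D3(BJ)/def2-SVP in the gas phase that comes to -15.8 kcal/mol.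

What does the neighbouring level without the dispersion term, in another basis set, say of the same structures? Its answer is a 26.0 kcal/mol barrier in electronic energy above the reactant at its lowest located minimum at B3LYP/6-31G(d)//B3LYP-D3(BJ)/def2-SVP in the gas phase. As for the shift, going from B3LYP-D3(BJ)/def2-SVP to B3LYP/6-31G(d)//B3LYP-D3(BJ)/def2-SVP, in electronic energy in the gas phase, raises the barrier, counted from the reactant at its lowest located minimum, by 3.7 kcal/mol. The product side comes with a reaction energy in electronic energy between the separate, relaxed molecules of the two sides at B3LYP/6-31G(d)//B3LYP-D3(BJ)/def2-SVP in the gas phase that comes to -14.7 kcal/mol.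

What of the next level in the series? Here the saddle point stands at a 30.1 kcal/mol barrier in electronic energy above the reactant at its lowest located minimum at M06-2X/def2-TZVP//B3LYP-D3(BJ)/def2-SVP in the gas phase. Against the geometry's own level, going from B3LYP-D3(BJ)/def2-SVP to M06-2X/def2-TZVP//B3LYP-D3(BJ)/def2-SVP, in electronic energy in the gas phase, raises the barrier, counted from the reactant at its lowest located minimum, by 7.8 kcal/mol. The step ends with a reaction energy in electronic energy between the separate, relaxed molecules of the two sides at M06-2X/def2-TZVP//B3LYP-D3(BJ)/def2-SVP in the gas phase that comes to -15.8 kcal/mol.

And the remaining one? The single points yield a 30.1 kcal/mol barrier in electronic energy above the reactant at its lowest located minimum at ωB97X-D/def2-SVP//B3LYP-D3(BJ)/def2-SVP in the gas phase. Set beside the starting value, going from B3LYP-D3(BJ)/def2-SVP to ωB97X-D/def2-SVP//B3LYP-D3(BJ)/def2-SVP, in electronic energy in the gas phase, raises the barrier, counted from the reactant at its lowest located minimum, by 7.8 kcal/mol. For the two sides of the step this gives a reaction energy in electronic energy between the separate, relaxed molecules of the two sides at ωB97X-D/def2-SVP//B3LYP-D3(BJ)/def2-SVP in the gas phase that comes to -17.8 kcal/mol.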